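`C[C@@:1]1(c2ccc(C(F)(F)F)cc2)[CH:7]=[CH:2][CH2:8][S:3]1(=O)=O`

Which bonds between C1, C7, C2, C8 and S3 have to be made and broken in `C[C@@:1]1(c2ccc(C(F)(F)F)cc2)[CH:7]=[CH:2][CH2:8][S:3]1(=O)=O>>C/[C:1](c1ccc(C(F)(F)F)cc1)=[CH:7]/[CH:2]=[CH2:8].O=[S:3]=O`?

The step drawn here, read from left to right, is a cheletropic loss of sulfur dioxide from a 3-sulfolene to a diene.

What is lost? Two bonds break, C1-S3 and C8-S3. The reactant is a five-membered cyclic sulfone. Its ring closes through S3, which carries two oxygen atoms, each drawn with a double bond. S3 and those two oxygen atoms make up the second molecule of the product side, the sulfur dioxide.

What is made in their place? No two atoms that stand apart in the reactant end up bonded in the products, so no new connection appears in the carbon skeleton. C1-C7 rises to a double bond and C2-C8 rises to a double bond. C7-C2, the one double bond of the ring, drops to a single bond.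

What does the carbon part of the product side look like? The ring is gone, and C1, C7, C2 and C8 form an open chain of four carbon atoms with a double bond at each end, the diene. C8 is its methylene end and carries two hydrogen atoms.

What sits at C1? A methyl group, and a phenyl ring that bears a trifluoromethyl group para to C1. In the reactant, with S3 and C7 as its other two partners, C1 is a stereocentre. In the diene C1 belongs to the double bond C1-C7, and the drawing places the methyl group trans to C2 across that bond.

A reaction energy here is the product side's energy less the reactant side's, taken between the separate, relaxed molecules of the two sides; in this class one molecule becomes two; everything here is at B3LYP-D3(BJ)/def2-SVP in the gas phase, the geometries and harmonic frequencies too; free energies are for ideal gases at 298.15 K, each species at 1 atm. This step's reaction energy: 6.5 kcal/mol in electronic energy, -11.8 kcal/mol in free energy; the correction is -18.3 kcal/mol. By itself the entropy term is -16.1 kcal/mol: each of the two products has translation and rotation of its own, where the one reactant had a single share; zero-point energy and thermal enthalpy make up the other -2.2 kcal/mol of the correction. Over all 8,144 computed steps in which one molecule becomes two, whatever their class, none larger than 24 non-hydrogen atoms, the median of the corrections is -15.1 kcal/mol and four in five fall between -17.1 kcal/mol and -13.3 kcal/mol; so a step of no known class is estimated by its electronic reaction energy less 15.1 kcal/mol, with 2.0 kcal/mol as the margin. The margin is too narrow for some kinds of splitting, though, which take off about 18 kcal/mol. Narrowed to this class (493 counted steps) the median correction is -16.5 kcal/mol and four in five fall between -17.4 kcal/mol and -15.9 kcal/mol; this step lies under that range. On a further step of the class the estimate of the reaction energy in free energy is its electronic reaction energy less 16.5 kcal/mol, give or take 0.9 kcal/mol (how far that range reaches from its median); such a margin covers the correction alone and says nothing of how accurate either reaction energy is. On this step the coarser rule gives -8.6 kcal/mol against -11.8 kcal/mol computed: 3.2 kcal/mol apart, outside the coarser rule's margin of 2.0 kcal/mol. The class's rule yields 6.5 kcal/mol less 16.5 kcal/mol, that is -10.0 kcal/mol, and leaves 1.8 kcal/mol to the computed -11.8 kcal/mol: outside the class's margin of 0.9 kcal/mol; here the class's rule comes nearer. With the geometries unchanged, a better level, ωB97M-V/def2-TZVP, gives this step an electronic reaction energy of +13.8 kcal/mol.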